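The alkyne `[CH:5]#[C:2]c1ccccc1F` ends in C5, which bears one hydrogen. Its inner carbon C2 bears a phenyl ring with a fluorine in the ortho position. The partner `[CH:4]#[N+:3][CH2-:9]` is a chain of three atoms with N3 in the middle, carrying a formal positive charge. One end is C4, which bears one hydrogen and closes a carbon-nitrogen triple bond. The other end is the methylene carbon C9, carrying a formal negative charge.

What does the reaction look like as drawn? It is `[CH:4]#[N+:3][CH2-:9].Fc1ccccc1[C:2]#[CH:5]>>Fc1ccccc1[C:2]1=[CH:5][CH2:9][N:3]=[CH:4]1`.

As drawn, from left to right, this step is a 1,3-dipolar cycloaddition of a nitrile ylide to an alkyne.

Which bonds join the two molecules? C4-C2 forms at the aryl-bearing carbon of the alkyne, and C9-C5 forms at its terminal carbon. C2-C5, a triple bond in the alkyne, is a double bond in the product.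

What is new in the product `Fc1ccccc1C1=CCN=C1`? It holds a five-membered ring of four carbons and one nitrogen, and it carries no formal charges.

What does each reacting atom now bear? C2 bears the fluorophenyl group and C4. C5 keeps its hydrogen and bears C9. C9 is a ring methylene, and C4 is doubly bonded to N3.

One level throughout, B3LYP-D3(BJ)/def2-SVP, gas phase, geometries and harmonic frequencies included; in this class two molecules meet at the saddle point; each barrier is taken from the separated molecules. No vibration is ever at rest; what all of them keep at absolute zero is the zero-point energy, and its change enters the barrier. This step's barrier goes from 5.8 kcal/mol in electronic energy to 6.8 kcal/mol with zero-point energy: by +1.0 kcal/mol. Counted over 167 of the class's steps, the correction has a median of +0.9 kcal/mol; the middle four fifths reach from +0.5 kcal/mol to +1.2 kcal/mol; the step told here lies inside that range. A margin of 0.4 kcal/mol around the electronic barrier plus 0.9 kcal/mol took in at least four in five of these steps: keep it for a further step. For this step the sum is 6.7 kcal/mol, the computed barrier 6.8 kcal/mol: a gap of 0.1 kcal/mol, inside the margin.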